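In `CCC(=O)[C:2]1=[CH:9][C:7](=O)[C@H:8]1Cl>>CCC(=O)/[C:2]([CH:9]=[C:7]=O)=[CH:8]/Cl`, the one bond that has to be broken is C7-C8, and no bond between unconnected atoms has to be made. As drawn, from left to right, this step is an electrocyclic ring opening of a cyclobutenone to a vinylketene. The reactant `CCC(=O)[C:2]1=[CH:9][C:7](=O)[C@H:8]1Cl` is a four-membered ring of C2, C9, C7 and C8, with a carbon-carbon double bond between C2 and C9. C7 is the carbonyl carbon of the ring. C8 is a stereocentre and bears a chlorine atom and a hydrogen atom, C9 bears a hydrogen atom, and C2 bears a propanoyl group. The product `CCC(=O)/[C:2]([CH:9]=[C:7]=O)=[CH:8]/Cl` is an open chain. C7-C9 rises to a double bond, and with the carbonyl oxygen on C7 this gives two cumulated double bonds, running from C9 through C7 to oxygen. C2-C8 rises to a double bond, drawn with the chlorine atom on C8 trans to the propanoyl group on C2. C9-C2 drops to a single bond. In the product, C8 is no stereocentre. Every structure stays as optimised in the gas phase; a solvent model changes the energy alone; the zero of every barrier is the reactant at its lowest located minimum; one level serves throughout, B3LYP-D3(BJ)/def2-SVP, and the energies are electronic. This step's barrier is 32.1 kcal/mol in the gas phase and 32.7 kcal/mol in a conductor-like polarizable continuum model of toluene: the change of medium shifts the barrier by +0.6 kcal/mol. In the class as counted, 919 steps, this change of medium moves the barrier by +0.8 kcal/mol in the median; +0.3 kcal/mol to +1.1 kcal/mol covers eight of ten steps; this step, itself counted, lies within that span. With a further step of the class in view, to get the barrier in the conductor-like model of toluene, add 0.8 kcal/mol to the one in the gas phase, plus or minus 0.5 kcal/mol, the span's greatest distance from the median; the margin is on the shift alone, not on how true the continuum model is; with 0.5 kcal/mol of margin on 0.8 kcal/mol, eight cases of ten share the sign of the shift, while its size runs from +0.3 kcal/mol to +1.1 kcal/mol. With this step's own numbers the rule reads 32.1 kcal/mol plus 0.8 kcal/mol, or 32.9 kcal/mol; in the conductor-like model of toluene the calculation finds 32.7 kcal/mol; the two lie 0.2 kcal/mol apart, inside the margin; without the 0.8 kcal/mol of the rule the gap is 0.6 kcal/mol.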